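`O=[C:4]=[CH:2]Br.C[Si](C)(C)OC[CH:3]=[O:1]>>C[Si](C)(C)OC[C@H:3]1[C@@H:2](Br)[C:4](=O)[O:1]1`

`O=[C:4]=[CH:2]Cl.C[Si](C)(C)OC[CH:3]=[O:1]>>C[Si](C)(C)OC[C@H:3]1[C@@H:2](Cl)[C:4](=O)[O:1]1`

One class holds both reactions shown: taken from left to right as drawn, either one is a [2+2] cycloaddition of a ketene with a carbonyl compound to a beta-lactone.

Bromine in the bromo member, chlorine in the chloro member: that one atom on C2 is the single change between the two structures. On the left-hand side of each reaction stand two molecules. One is a ketene, with C2 doubly bonded to C4, and C2 carries a hydrogen and the halogen. The other is an aldehyde whose carbonyl group is C3 doubly bonded to O1; C3 bears a methylene group that leads through an oxygen to a trimethylsilyl group, and this aldehyde is the same molecule in the two members. On the right-hand side of each reaction stands a single molecule, a beta-lactone with a four-membered ring. That ring runs from C2 to C3 to O1 to C4 and back to C2. The right-hand side has two bonds that the left-hand side lacks: C2-C3 and C4-O1. C2-C4 drops to a single bond, C3-O1 drops to a single bond, and no bond vanishes outright. The halogen sits on C2 on both sides, on an atom whose bonds change: on the left on the terminal carbon of the ketene, on the right on the ring carbon between C3 and C4.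

At neither level is a structure relaxed again: reactants and products stand as optimised at B3LYP-D3(BJ)/def2-SVP; either member's reaction energy is a difference between the separate, relaxed molecules of the two sides: right-hand side less left-hand side; the reaction energies compared are electronic ones, for the gas phase; which member has the lower, that is the more negative, reaction energy is said only for differences above 1.0 kcal/mol.

The bromo member has a reaction energy of -38.2 kcal/mol at B3LYP-D3(BJ)/def2-SVP, the chloro member one of -40.5 kcal/mol: a difference of 2.3 kcal/mol, and the chloro member lies lower.

At ωB97M-V/def2-TZVP the reaction energy of the bromo member is -38.3 kcal/mol and that of the chloro member -39.2 kcal/mol; with a difference of 0.9 kcal/mol no lower member is named.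

The difference, the chloro member's reaction energy less the bromo member's, is what a formal exchange would cost or give: the chloro member's reaction forwards together with the bromo member's backwards.

On going from B3LYP-D3(BJ)/def2-SVP to ωB97M-V/def2-TZVP the reaction energy of the bromo member shifts by -0.1 kcal/mol, the one of the chloro member by +1.3 kcal/mol; with its sign, the difference is -2.3 kcal/mol before and -0.9 kcal/mol after the change, 1.4 kcal/mol apart.

For 461 pairs from 357 reactions of the class, the median shift of a reaction energy is 0.8 kcal/mol in size, the median change of a difference 0.4 kcal/mol; eight in ten differences change by 0.9 kcal/mol or less; ranking is possible at B3LYP-D3(BJ)/def2-SVP for 393 pairs: at ωB97M-V/def2-TZVP the ranking comes out the same in 382, opposite in none, too close to call in 11; this pair was itself counted.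

On a further pair from this class, take the difference as it stands at B3LYP-D3(BJ)/def2-SVP and use that value at ωB97M-V/def2-TZVP: eight pairs out of ten stay within 0.9 kcal/mol; the ranking is kept in 382 of 393 ranked pairs; single reaction energies are shifted at least twice as much, 0.8 kcal/mol against 0.4 kcal/mol in the median; the 0.9 kcal/mol reflects how the differences scatter, not how accurate either level is.

Carried over unchanged, this pair's difference would be off by 1.4 kcal/mol, outside the 0.9 kcal/mol allowed; the chloro member lies lower at B3LYP-D3(BJ)/def2-SVP, while at ωB97M-V/def2-TZVP no lower member can be named.

How often such an estimate holds was counted on some computed cases of the class; for further cases it may hold less often.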